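`C[Si](C)(C)C[n:5]1[n:6][c:3](C)[o:4][c:9]1=O>>C[Si](C)(C)C[N-:5][N+:6]#[C:3]C.O=[C:9]=[O:4]`

`COC(=O)C[n:5]1[n:6][c:3](C)[o:4][c:9]1=O>>COC(=O)C[N-:5][N+:6]#[C:3]C.O=[C:9]=[O:4]`

The two reactions shown share their class: either one, taken from left to right as drawn, is a loss of carbon dioxide from a 1,3,4-oxadiazol-2(3H)-one to a nitrile imine.

The single change between the two structures is the group on N5: a (trimethylsilyl)methyl group in the (trimethylsilyl)methyl member, a (methoxycarbonyl)methyl group in the (methoxycarbonyl)methyl member. The left-hand side of each reaction is one molecule, a five-membered ring. Its ring atoms run C3, O4, C9, N5, N6 and back to C3, with an exocyclic carbonyl oxygen on C9. The right-hand side of each is two molecules: carbon dioxide, which holds C9 and O4, and an open chain in which C3, N6 and N5 stand in a row, with a formal positive charge on N6 and a formal negative charge on N5. Two bonds of the ring are gone there, C3-O4 and N5-C9, and the ring with them. C9-O4 rises to a double bond. C3-N6, a double bond on the left-hand side, is drawn as a triple bond on the right-hand side. In both members the group is bonded through its methylene carbon to N5 on each side of the reaction, so it stands on an atom whose bond breaks. The silicon of the (trimethylsilyl)methyl member and the ester carbon of the (methoxycarbonyl)methyl member are bonded to that methylene carbon, and so are separated from N5 by it.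

What is compared throughout is the reaction energy at B3LYP-D3(BJ)/def2-SVP in the gas phase; right-hand side less left-hand side, taken between the separate, relaxed molecules of the two sides: that is either member's reaction energy; the structures of reactants and products were optimised once, at B3LYP-D3(BJ)/def2-SVP, and their harmonic frequencies come from that level too; lower means more negative or less positive, and a lower member is named only where the two differ by more than 1.0 kcal/mol; the conditions behind a free energy are an ideal gas at 1 atm for each molecule, and 298.15 K; one molecule ends as two in both reactions: translation and rotation are gained at the cost of vibration, a gain of entropy that the free energy counts and the electronic energy does not.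

The (trimethylsilyl)methyl member has a reaction energy of 50.4 kcal/mol in electronic energy, the (methoxycarbonyl)methyl member one of 48.3 kcal/mol: the (methoxycarbonyl)methyl member is lower in reaction energy by 2.1 kcal/mol.

In free energy the reaction energy of the (trimethylsilyl)methyl member is 34.0 kcal/mol and that of the (methoxycarbonyl)methyl member 32.6 kcal/mol, so that the (methoxycarbonyl)methyl member lies 1.4 kcal/mol lower.

Run the (methoxycarbonyl)methyl member's reaction forwards and the (trimethylsilyl)methyl member's backwards, on paper: the energy of that exchange is the (methoxycarbonyl)methyl member's reaction energy less the (trimethylsilyl)methyl member's.

As the kind of energy changes, the (trimethylsilyl)methyl member's reaction energy shifts by -16.4 kcal/mol, the (methoxycarbonyl)methyl member's by -15.7 kcal/mol: the difference goes from -2.1 kcal/mol to -1.4 kcal/mol, a change of 0.7 kcal/mol.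

The count for this class covers 86 pairs built from 41 reactions: 0.3 kcal/mol is the median size of a difference's change, 16.4 kcal/mol that of a reaction energy's shift; in eight pairs out of ten the change is 0.7 kcal/mol or less; of 49 pairs with a lower member in electronic energy, that member is still the lower in free energy in 44, the other one in none, and the call is too close in 5; this pair is part of that count.

Looking ahead to the next pair of this class, no correction is applied: the difference in electronic energy is taken over in free energy, and eight times out of ten that misses by 0.7 kcal/mol or less; the ranking is kept in 44 of 49 ranked pairs; the 0.3 kcal/mol of a difference compares with 16.4 kcal/mol for a reaction energy on its own: at least double; the accuracy of the harmonic treatment is not what these counts test.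

Held against that rule, this pair's difference changes by 0.7 kcal/mol, within the rule's 0.7 kcal/mol; the ranking is the same both times: the (methoxycarbonyl)methyl member lies lower in electronic energy and in free energy.

How often such an estimate holds was counted on some computed cases of the class; for further cases it may hold less often.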